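How do these two molecules join, and which way round do they go?

The bonds change in a ring of five atoms, so let us begin by naming those atoms. Three of them come from `CC(C)(C)[CH:8]=[N+:5]=[N-:3]`: C8, which carries the tert-butyl group and one hydrogen, N5 in the middle, and N3 at the end of the chain. The other two come from `c1cc([C:2]#[CH:9])co1`: C2, which carries the furan ring, and C9, which carries a hydrogen. C8 and N3 are the two atoms of the chain that take up new bonds, and C2 and C9 are the two atoms that can receive them. Two new bonds form in each case, and there are two ways to pair the atoms.

Here is the substituted carbon at carbon path, where C8 joins C2 and N3 joins C9: `CC(C)(C)[CH:8]=[N+:5]=[N-:3].c1cc([C:2]#[CH:9])co1>>CC(C)(C)[C@H:8]1[N:5]=[N:3][CH:9]=[C:2]1c1ccoc1`. Look at the product, `CC(C)(C)[C@H:8]1[N:5]=[N:3][CH:9]=[C:2]1c1ccoc1`. The carbon with the furan ring is bonded to C8, and C9, with its hydrogen, is bonded to N3.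

Here is the substituted carbon at nitrogen path, where the partners are swapped, with C8 joining C9 and N3 joining C2: `CC(C)(C)[CH:8]=[N+:5]=[N-:3].c1cc([C:2]#[CH:9])co1>>CC(C)(C)[C@H:8]1[N:5]=[N:3][C:2](c2ccoc2)=[CH:9]1`. Its product is `CC(C)(C)[C@@H:8]1[CH:9]=[C:2](c2ccoc2)[N:3]=[N:5]1`. Now the carbon with the furan ring is bonded to N3, and C9, with its hydrogen, is bonded to C8.

Notice what the two paths share. Each makes one new carbon-carbon bond and one new carbon-nitrogen bond. In each product, C8-N5 drops to a single bond, N5 and N3 are joined by a double bond, and C2 and C9 are joined by a double bond. As drawn, N5 bears a formal positive charge and N3 a formal negative one, and neither product has a formal charge. The paths differ only in which alkyne carbon meets which end of the chain.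

We need two measures for the transition states, bond length and bond order, and the bond orders are of Wiberg's kind, in the IAO basis, at B3LYP-D3(BJ)/def2-SVP. Now we can put the open questions. How far have the new bonds come on each path? What barrier does each path have? Which path does the calculation favour?

Begin with the pairing of C8 with C2 and N3 with C9. The optimised structure has C8-C2 at 2.32 Å and N3-C9 at 2.23 Å at the transition state of the substituted carbon at carbon path, and the two forming bonds have made 27% of their change in bond order on average.

Now take the swapped pairing of C8 with C9 and N3 with C2. Here the optimised structure has C8-C9 at 2.24 Å and N3-C2 at 2.41 Å at the transition state of the substituted carbon at nitrogen path, and the two forming bonds have made 25% of their change in bond order on average.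

Energies come next. The setting, unless another is named: electronic energy, ωB97M-V/def2-TZVP//B3LYP-D3(BJ)/def2-SVP, the gas phase, with a barrier measured from the separated molecules. Both paths start from the same two molecules, and setting them side by side, from the substituted carbon at nitrogen path to the substituted carbon at carbon path the barrier in electronic energy above the separated molecules at ωB97M-V/def2-TZVP//B3LYP-D3(BJ)/def2-SVP in the gas phase goes up by 1.7 kcal/mol, from 13.6 kcal/mol to 15.3 kcal/mol. On the fork itself, the substituted carbon at nitrogen path is favoured over the substituted carbon at carbon path, of the paths computed.

What sets the two transition states apart? Take one question at a time. Where do they stand along their paths? The transition state is early in both paths. How do the forming bonds compare in their progress? The mean share of their change in bond order that the two forming bonds have made at the transition state of the substituted carbon at nitrogen path, 25%, and that at the transition state of the substituted carbon at carbon path, 27%, are about the same. And how evenly do the two new bonds form on each path? In the calculation, the synchronicity at the transition state of the substituted carbon at carbon path, 0.94, is larger than that at the transition state of the substituted carbon at nitrogen path, 0.82.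

Now look at the two ends of the paths, the products you read off above. The reaction energy in electronic energy between the separate, relaxed molecules of the two sides at ωB97M-V/def2-TZVP//B3LYP-D3(BJ)/def2-SVP in the gas phase on the substituted carbon at carbon path, -57.9 kcal/mol, is higher than that on the substituted carbon at nitrogen path, -60.9 kcal/mol.

For comparison, one further pair of barriers can stand beside the ones you have seen: the barrier in electronic energy above the separated molecules at B3LYP-D3(BJ)/def2-SVP in the gas phase on the substituted carbon at carbon path, 12.1 kcal/mol, is higher than that on the substituted carbon at nitrogen path, 9.9 kcal/mol.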